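What does the step `CC(=O)c1ccc[n:7][c:8]1[N:5]=[N+:2]=[N-:9]>>CC(=O)c1ccc[n:7]2[c:8]1[n:5][n:2][n:9]2` do to the bonds at its labelled atoms?

The step drawn here, read from left to right, is an azide-tetrazole ring closure.

In the reactant, `CC(=O)c1ccc[n:7][c:8]1[N:5]=[N+:2]=[N-:9]`, C8 is a carbon of a six-membered pyridine ring and stands between the ring nitrogen N7 and a ring carbon that bears an acetyl group. C8 also carries the azide chain through N5. That chain consists of N5, then the central atom N2 with a formal positive charge, then the terminal atom N9 with a formal negative charge. N7 has two ring neighbours, C8 and a ring carbon bearing one hydrogen. N9 has N2 as its one neighbour. The product, `CC(=O)c1ccc[n:7]2[n:9][n:2][n:5][c:8]12`, is a fused bicycle with no formal charges: a five-membered tetrazole ring of N7, C8, N5, N2 and N9 shares the N7-C8 bond with the six-membered ring. New on the product side is N7-N9, the one bond that forms; N7 now has three neighbours and N9 has two. No bond between two atoms is gone. C8-N5, a single bond in the azide, gains double-bond character in the new ring.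

The energies are electronic, in the gas phase; both levels are run on one set of geometries, from B3LYP-D3(BJ)/def2-SVP; each reaction energy is taken between the reactant and the product, each at its lowest located minimum. The reaction energy of this step is -4.2 kcal/mol at M06-2X/def2-TZVP, -6.5 kcal/mol at ωB97M-V/def2-TZVP; that is a shift of -2.3 kcal/mol. Within the class, over 401 counted steps, the median shift is -2.4 kcal/mol and eight of ten fall between -2.9 kcal/mol and -2.2 kcal/mol; this step is among those counted and lies inside that span. For a further step in this class, its reaction energy at M06-2X/def2-TZVP less 2.4 kcal/mol stands for the one at ωB97M-V/def2-TZVP, allowing 0.5 kcal/mol (how far the span above reaches from its median); that margin is on the change of level alone. For this step the rule yields -4.2 kcal/mol less 2.4 kcal/mol, that is -6.6 kcal/mol, against -6.5 kcal/mol at ωB97M-V/def2-TZVP, 0.1 kcal/mol away, inside the margin.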